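For the ring closure drawn for the cyclobutyl member as `CC(C)/[N:6]=[C:9](\C)[N-:1][N+:2]#[C:8]C1CCC1>>CC(C)[n:6]1[c:9](C)[n:1][n:2][c:8]1C1CCC1`, in a series of ten members that differ in the group on C8, how high is the barrier in each member, and which other computed quantities change from member to member?

The bond to be made is C8-N6, and the drawing marks no bond that breaks. All ten reactants share one open chain of five atoms, running N6, C9, N1, N2, C8. N6 carries an isopropyl group and is double-bonded to C9. C9 carries a methyl group and is singly bonded to N1. N1 bears a formal negative charge, N2 bears a formal positive charge, and N2 is triple-bonded to C8. Joining the two ends of this chain closes a ring through the same five atoms. The product ring is five-membered, with three nitrogens and two carbons, as the phenyl member shows in `CC(C)[n:6]1[c:9](C)[n:1][n:2][c:8]1-c1ccccc1`. Written with alternating bonds, C9-N6 drops to a single bond and N1-C9 rises to a double bond. C8-N2 is drawn triple in the reactant and double in that form of the ring. The formal charges on N1 and N2 are gone in the product.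

What differs sits directly on C8, the atom that takes up the new bond. In the cyclobutyl member, whose reactant is `C/[C:9](=[N:6]\C(C)C)[N-:1][N+:2]#[C:8]C1CCC1`, C8 is joined to a saturated carbon of a four-membered ring. That member stands as a group of its own. In the other nine, C8 is joined to a carbon of a benzene ring. The phenyl member, `C/C(=N\C(C)C)[N-][N+]#Cc1ccccc1`, has no halogen on that ring. Six members carry one halogen each, and they divide by its place. In the 2-fluorophenyl and 2-chlorophenyl members it stands on a ring carbon beside the point of attachment. In the 3-fluorophenyl member it stands on the next carbon round. In the 4-fluorophenyl, 4-chlorophenyl and 4-bromophenyl members it stands opposite the point of attachment. The 3,5-difluorophenyl member has two fluorines, one on each of the two carbons of that second kind. The pentafluorophenyl member, `C/C(=N\C(C)C)[N-][N+]#Cc1c(F)c(F)c(F)c(F)c1F`, has a fluorine on every free ring carbon.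

Three questions are now open. How high is each barrier? How far has the new bond come at the transition state? What is the reaction energy of each member?

Before any energy enters, one convention is needed: unless the sentence names something else, read every energy as electronic energy at ωB97M-V/def2-TZVP on geometries from B3LYP-D3(BJ)/def2-SVP in the gas phase and every barrier as measured from the reactant at its lowest located minimum.

Now the barriers. In rising order of the barrier in electronic energy above the reactant at its lowest located minimum at ωB97M-V/def2-TZVP//B3LYP-D3(BJ)/def2-SVP in the gas phase: the cyclobutyl member, 1.6 kcal/mol; the pentafluorophenyl member, 3.1 kcal/mol, and the 4-fluorophenyl member, 3.5 kcal/mol, and the 3,5-difluorophenyl member, 3.6 kcal/mol, and the 3-fluorophenyl member, 3.6 kcal/mol, and the 4-bromophenyl member, 3.6 kcal/mol, and the 4-chlorophenyl member, 3.7 kcal/mol, and the 2-fluorophenyl member, 3.8 kcal/mol, and the phenyl member, 3.8 kcal/mol, and the 2-chlorophenyl member, 4.1 kcal/mol, about the same. The spread across the ten comes to a range of 2.5 kcal/mol between the lowest and the highest value of the barrier in electronic energy above the reactant at its lowest located minimum at ωB97M-V/def2-TZVP//B3LYP-D3(BJ)/def2-SVP in the gas phase in the series. Beside it stands a range of 2.0 kcal/mol between the lowest and the highest value of the barrier in electronic energy above the reactant at its lowest located minimum at B3LYP-D3(BJ)/def2-SVP in the gas phase in the series.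

Next comes the position of the saddle point on the path. For any word on the progress of the bonds, bond orders are Wiberg bond orders in the IAO basis, at B3LYP-D3(BJ)/def2-SVP. The transition state is early in all ten members.

What, then, is the separation of the two atoms that are about to bond? For the saturated group on C8, the optimised saddle point has a C8-N6 distance of 2.51 Å at the transition state of the cyclobutyl member. With a halogen beside the point of attachment, the structures show a C8-N6 distance of 2.47 Å at the transition state of the 2-fluorophenyl member and a C8-N6 distance of 2.45 Å at the transition state of the 2-chlorophenyl member. With a halogen opposite the point of attachment, the distances are a C8-N6 distance of 2.49 Å at the transition state of the 4-bromophenyl member, a C8-N6 distance of 2.49 Å at the transition state of the 4-chlorophenyl member and a C8-N6 distance of 2.50 Å at the transition state of the 4-fluorophenyl member. The bare phenyl ring has a C8-N6 distance of 2.49 Å at the transition state of the phenyl member. The two members with fluorine on the next carbon round have a C8-N6 distance of 2.49 Å at the transition state of the 3-fluorophenyl member and a C8-N6 distance of 2.49 Å at the transition state of the 3,5-difluorophenyl member. With fluorine on every free ring carbon, the saddle point has a C8-N6 distance of 2.55 Å at the transition state of the pentafluorophenyl member.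

The remaining question concerns the two ends of the path, and the groups are taken in the same sequence. For the saturated group, the closure comes with a reaction energy of -61.9 kcal/mol in electronic energy between the reactant and the product, each at its lowest located minimum at ωB97M-V/def2-TZVP//B3LYP-D3(BJ)/def2-SVP in the gas phase for the cyclobutyl member. Fluorine beside the point of attachment goes with a reaction energy of -63.1 kcal/mol in electronic energy between the reactant and the product, each at its lowest located minimum at ωB97M-V/def2-TZVP//B3LYP-D3(BJ)/def2-SVP in the gas phase for the 2-fluorophenyl member. Chlorine in that place goes with a reaction energy of -62.5 kcal/mol in electronic energy between the reactant and the product, each at its lowest located minimum at ωB97M-V/def2-TZVP//B3LYP-D3(BJ)/def2-SVP in the gas phase for the 2-chlorophenyl member. With bromine opposite the point of attachment, the calculation has a reaction energy of -61.5 kcal/mol in electronic energy between the reactant and the product, each at its lowest located minimum at ωB97M-V/def2-TZVP//B3LYP-D3(BJ)/def2-SVP in the gas phase for the 4-bromophenyl member. Chlorine opposite comes with a reaction energy of -61.4 kcal/mol in electronic energy between the reactant and the product, each at its lowest located minimum at ωB97M-V/def2-TZVP//B3LYP-D3(BJ)/def2-SVP in the gas phase for the 4-chlorophenyl member. Fluorine opposite comes with a reaction energy of -61.3 kcal/mol in electronic energy between the reactant and the product, each at its lowest located minimum at ωB97M-V/def2-TZVP//B3LYP-D3(BJ)/def2-SVP in the gas phase for the 4-fluorophenyl member. The bare phenyl ring stands at a reaction energy of -60.8 kcal/mol in electronic energy between the reactant and the product, each at its lowest located minimum at ωB97M-V/def2-TZVP//B3LYP-D3(BJ)/def2-SVP in the gas phase for the phenyl member. One fluorine on the next carbon round goes with a reaction energy of -61.6 kcal/mol in electronic energy between the reactant and the product, each at its lowest located minimum at ωB97M-V/def2-TZVP//B3LYP-D3(BJ)/def2-SVP in the gas phase for the 3-fluorophenyl member. Two such fluorines go with a reaction energy of -62.3 kcal/mol in electronic energy between the reactant and the product, each at its lowest located minimum at ωB97M-V/def2-TZVP//B3LYP-D3(BJ)/def2-SVP in the gas phase for the 3,5-difluorophenyl member. With fluorine on every free ring carbon, the closure arrives at a reaction energy of -65.8 kcal/mol in electronic energy between the reactant and the product, each at its lowest located minimum at ωB97M-V/def2-TZVP//B3LYP-D3(BJ)/def2-SVP in the gas phase for the pentafluorophenyl member.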